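Let us put both molecules on the board, `c1ccc([N+:1](=[CH2:8])[O-:9])cc1` and `Fc1ccc([C:2]#[CH:6])cc1`, and read what sits on the atoms that will react. In the left-hand molecule, N1 bears a phenyl ring and a formal positive charge. Next to it stand O9, with a formal negative charge, and the methylene end C8, joined to N1 by a double bond. In the right-hand molecule, C2 bears the para-fluorophenyl ring, and C6, at the other end of the triple bond, bears a hydrogen. So the two ends of the triple bond differ, and the two reacting ends of the other molecule differ too: one is a carbon, the other an oxygen. That leaves two ways of laying one molecule across the other.

On the substituted carbon at carbon path, C8-C2 forms and O9-C6 forms, and the ring closes to `Fc1ccc([C:2]2=[CH:6][O:9][N:1](c3ccccc3)[CH2:8]2)cc1`. On the substituted carbon at oxygen path, C8-C6 forms and O9-C2 forms, and the ring closes to `Fc1ccc([C:2]2=[CH:6][CH2:8][N:1](c3ccccc3)[O:9]2)cc1`. Each product is a five-membered ring with the phenyl-bearing nitrogen next to the oxygen, and in each C8-N1 drops to a single bond and C2-C6 drops to a double bond. In one product the carbon bearing the fluorophenyl ring is bonded to C8; in the other it is bonded to O9.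

One convention for the board: bond orders are Wiberg bond orders in the IAO basis, at B3LYP-D3(BJ)/def2-SVP. Three questions are then open. How far has each new bond come at the transition state of each path? How high is each barrier? And do the two new bonds of a path move at one pace?

We walk the substituted carbon at carbon path to its transition state, where C8-C2 has made 30% of its change in bond order at the transition state of the substituted carbon at carbon path, and O9-C6 has made 30% of its change in bond order. Comparing the pair on that path, at the transition state of the substituted carbon at carbon path, C8-C2 and O9-C6 are about equally far along. Now we walk the substituted carbon at oxygen path to its transition state, where C8-C6 has made 33% of its change in bond order at the transition state of the substituted carbon at oxygen path, and O9-C2 has made 22% of its change in bond order.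

For the energies on the board, the setting, unless another is named: electronic energy, ωB97M-V/def2-TZVP//B3LYP-D3(BJ)/def2-SVP, the gas phase, with a barrier measured from the separated molecules. Setting the two barriers side by side, going from the substituted carbon at carbon path to the substituted carbon at oxygen path lowers the barrier in electronic energy above the separated molecules at ωB97M-V/def2-TZVP//B3LYP-D3(BJ)/def2-SVP in the gas phase by 2.0 kcal/mol, from 11.1 kcal/mol to 9.1 kcal/mol. The substituted carbon at oxygen path is favoured over the substituted carbon at carbon path, of the paths computed.

Now the products themselves. The reaction energy in electronic energy between the separate, relaxed molecules of the two sides at ωB97M-V/def2-TZVP//B3LYP-D3(BJ)/def2-SVP in the gas phase on the substituted carbon at carbon path, -52.5 kcal/mol, is higher than that on the substituted carbon at oxygen path, -54.3 kcal/mol.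

Where do the two transition states differ? How far along the path do they stand? The transition state is early in both paths, and the mean share of their change in bond order that the two forming bonds have made at the transition state of the substituted carbon at carbon path, 30%, and that at the transition state of the substituted carbon at oxygen path, 27%, are about the same. And the pace of the two new bonds on each path? The synchronicity at the transition state of the substituted carbon at oxygen path, 0.79, is smaller than that at the transition state of the substituted carbon at carbon path, 0.99.

One last comparison stays on the board: the barrier in electronic energy above the separated molecules at B3LYP-D3(BJ)/def2-SVP in the gas phase on the substituted carbon at oxygen path, 3.8 kcal/mol, is lower than that on the substituted carbon at carbon path, 6.3 kcal/mol.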